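`C[c:2]1[cH:6][cH:4]oc(=O)[cH:9]1.C[C:1]#[C:3]C>>C[C:2]1=[CH:6][C@@H:4]2OC(=O)[C@H:9]1[C:1](C)=[C:3]2C`

`O=c1o[cH:4][cH:6][c:2](C(F)(F)F)[cH:9]1.C[C:1]#[C:3]C>>C[C:1]1=[C:3](C)[C@@H:4]2OC(=O)[C@H:9]1[C:2](C(F)(F)F)=[CH:6]2`

Read from left to right, both reactions drawn here are of one class: each is a Diels-Alder reaction of a 2-pyrone with an alkyne.

One group differs between the two drawings: the substituent on C2 of the pyrone is a methyl group in the methyl member and a trifluoromethyl group in the trifluoromethyl member. Everything else is shared. The pyrone is a six-membered ring of five carbons and one oxygen, with a carbonyl group on a carbon next to that oxygen. Going round from the ring oxygen: C4, C6, C2, C9, then the carbonyl carbon. C4, C6 and C9 each carry one hydrogen. The partner is the same alkyne in both members: C1 triple-bonded to C3, with a methyl group on each of these two carbons.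

In both members two bonds form, C9-C1 and C4-C3, and no bond is drawn as breaking. C9-C2 and C6-C4 drop to single bonds, C2-C6 rises to a double bond, and C1-C3 ends up as a double bond. The changed group sits on C2, which gets no new bond of its own and stands directly next to C9, an atom that does.

Each product is a bicyclic lactone built on a six-membered carbocycle. In it, the oxygen and the carbonyl carbon of the old pyrone span C4 and C9. The methyl member's product carries methyl groups on C1, C2 and C3; the trifluoromethyl member's carries methyl groups on C1 and C3 and the trifluoromethyl group on C2.

Each structure is the one optimised at B3LYP-D3(BJ)/def2-SVP, whatever the level of its energy; the zero of both barriers is the separated molecules; electronic energy and the gas phase apply to every barrier here; a gap is called only where it is larger than 1.0 kcal/mol.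

At M06-2X/def2-TZVP one finds a barrier of 27.1 kcal/mol for the methyl member and of 23.6 kcal/mol for the trifluoromethyl member; the gap is 3.5 kcal/mol, and the lower barrier is the trifluoromethyl member's.

For the methyl member the barrier at ωB97M-V/def2-TZVP is 26.3 kcal/mol, for the trifluoromethyl member it is 22.8 kcal/mol; between the two lies a gap of 3.5 kcal/mol, the trifluoromethyl member being the lower.

The barriers move by -0.8 kcal/mol for the methyl member and by -0.8 kcal/mol for the trifluoromethyl member between M06-2X/def2-TZVP and ωB97M-V/def2-TZVP: taken as the trifluoromethyl member's barrier less the methyl member's, the gap is -3.5 kcal/mol before the change and after, the same to the tenth.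

Across 533 counted pairs of 315 reactions in this class, a single barrier moves by a median of 0.5 kcal/mol, the gap of a pair by a median of 0.3 kcal/mol, signs left aside; eight of ten gaps stay within 0.6 kcal/mol; counted over the 319 pairs whose gap is called at M06-2X/def2-TZVP: the same order at ωB97M-V/def2-TZVP in 273, the other order in none, too close to call in 46; this pair is among those counted.

Turning to a further pair of the class, the gap at M06-2X/def2-TZVP carries over to ωB97M-V/def2-TZVP as it is, within 0.6 kcal/mol in eight cases of ten; the barriers themselves move somewhat further: 0.5 kcal/mol in the median against 0.3 kcal/mol, less than twice as far; what is counted is what the change of level does to a pair's gap, not the error of either level.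

This pair's own move of the gap, 0.0 kcal/mol, lies within the 0.6 kcal/mol that covers eight cases of ten; the pair's order holds: the trifluoromethyl member has the lower barrier at M06-2X/def2-TZVP and at ωB97M-V/def2-TZVP.

How often such an estimate holds was counted on some computed cases of the class; for further cases it may hold less often.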